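Start with the groups you can read off at the reacting atoms of this step: `C=C[C:9]#[N+:6][O-:3].CO[C:8]#[CH:1]>>C=C[c:9]1[n:6][o:3][cH:1][c:8]1OC`. As drawn, from left to right, this step is a 1,3-dipolar cycloaddition of a nitrile oxide to an alkyne. What sits on the nitrile oxide `C=C[C:9]#[N+:6][O-:3]`? Its carbon C9 carries a vinyl group, and next to C9 stands N6, with a formal plus charge, bonded to O3, with a formal minus charge. And on the alkyne `[CH:1]#[C:8]OC`, methoxyethyne? C8 bears the methoxy group, and C1 bears a hydrogen. What do you find on the product side? One molecule, `C=C[c:9]1[n:6][o:3][cH:1][c:8]1OC`, an isoxazole: a five-membered ring of C9, N6, O3, C1 and C8, free of formal charges. Which bonds are new? C9-C8 and O3-C1 form. Which are gone? None between labelled atoms: C9-N6 and C8-C1, drawn triple in the reactants, are ring bonds in the product.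

Only the level of the energy changes: the geometries are those of B3LYP-D3(BJ)/def2-SVP; the comparison is of electronic energies in the gas phase; reaction energies are differences between the separate, relaxed molecules of the two sides. The reaction energy of this step is -84.5 kcal/mol at B3LYP-D3(BJ)/def2-SVP, -87.7 kcal/mol at ωB97M-V/def2-TZVP: a shift of -3.2 kcal/mol. For this class (231 counted steps), the shift has a median of -3.5 kcal/mol, eight of ten from -4.5 kcal/mol to -2.6 kcal/mol; this step is among those counted and lies inside that span. As to a further step of the class, the reaction energy at ωB97M-V/def2-TZVP is estimated as the one at B3LYP-D3(BJ)/def2-SVP less 3.5 kcal/mol, with a margin of 1.0 kcal/mol (how far the span above reaches from its median); such a margin covers the move from one level to the other and says nothing of the error left at the second. On this step: -84.5 kcal/mol less 3.5 kcal/mol gives -88.0 kcal/mol, against -87.7 kcal/mol at ωB97M-V/def2-TZVP, a gap of 0.3 kcal/mol, inside the margin.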